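`Br[c:3]1[n:6][n:5][cH:10][n:4][n:1]1.CO[C:9]#[CH:11]>>CO[C:9]1=[CH:11][C@@H:10]2[N:5]=[N:6][C@@:3]1(Br)[N:1]=[N:4]2`

`COC(=O)C[c:3]1[n:6][n:5][cH:10][n:4][n:1]1.CO[C:9]#[CH:11]>>COC(=O)C[C@@:3]12[N:6]=[N:5][C@@H:10]([N:4]=[N:1]1)[CH:11]=[C:9]2OC`

Read from left to right, both reactions drawn here are of one class: each is a Diels-Alder reaction of an azine with an alkyne.

Both the bromo member and the (methoxycarbonyl)methyl member share one alkyne and one ring skeleton. The alkyne carries a methoxy group on C9 and a hydrogen on C11. The azine is a six-membered ring of four nitrogen atoms and two carbon atoms, running from C3 through N6, N5, C10, N4 and N1 back to C3, and C10 bears a hydrogen. C3 and C10 stand opposite each other in the ring. In each reaction two bonds form, C3-C9 and C10-C11, and no bond breaks as drawn. C9-C11 drops from a triple to a double bond. In the ring, C3-N1, C3-N6, N4-C10 and N5-C10 drop to single bonds, and N1-N4 and N6-N5 rise to double bonds. The one group that is changed sits on C3, an atom that gains a bond: the bromo member has a bromine atom there, and the (methoxycarbonyl)methyl member has a methylene carbon that carries a methyl ester. Each product is bicyclic, with C3 and C10 as bridgeheads joined by three two-atom bridges: N1-N4, N6-N5 and C9-C11, each a double bond. In each product C3 is bonded to the changed group, C9, N1 and N6, and the methoxy group remains on C9.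

Every barrier below is computed at B3LYP-D3(BJ)/def2-SVP in the gas phase; the zero of both barriers is the separated molecules; both kinds of energy are computed on one set of geometries, optimised at B3LYP-D3(BJ)/def2-SVP, with the harmonic frequencies from there; gaps of 1.0 kcal/mol or less are left uncalled; the free energies are for 298.15 K, each molecule taken as an ideal gas at 1 atm; from two separated molecules a barrier in free energy also counts the free motion that is lost when the two move as one at the saddle point, which the electronic energy leaves out.

The bromo member comes to a barrier of 9.7 kcal/mol in electronic energy, the (methoxycarbonyl)methyl member to one of 9.0 kcal/mol: 0.7 kcal/mol apart, and so too close to call.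

In free energy the barrier is 23.4 kcal/mol for the bromo member and 24.6 kcal/mol for the (methoxycarbonyl)methyl member; between the two lies a gap of 1.2 kcal/mol, the bromo member being the lower.

The barriers move by +13.7 kcal/mol for the bromo member and by +15.6 kcal/mol for the (methoxycarbonyl)methyl member between electronic energy and free energy; taken as the (methoxycarbonyl)methyl member's barrier less the bromo member's, the gap is -0.7 kcal/mol in electronic energy and +1.2 kcal/mol in free energy, a move of 1.9 kcal/mol.

Among 50 counted pairs that 50 reactions of the class form, barriers move by 13.6 kcal/mol in the median, gaps by 1.3 kcal/mol, each taken without its sign; in eight of ten pairs the gap moves by 1.7 kcal/mol at most; of the 22 pairs whose gap is called in electronic energy, the order in free energy is the same in 13, the reverse in none and too close to call in 9; the count takes in this pair too.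

Where a further pair of the class comes in, the gap in free energy is usually found within 1.7 kcal/mol of the gap in electronic energy; the barriers themselves move at least twice as far: 13.6 kcal/mol in the median against 1.3 kcal/mol; these numbers are on the change of the kind of energy alone, not on how true the harmonic treatment is.

This pair's own move of the gap, 1.9 kcal/mol, lies beyond the 1.7 kcal/mol that covers eight cases of ten; and an order that cannot be called in electronic energy is called in free energy: the lower barrier is the bromo member's.

How often such an estimate holds was counted on some computed cases of the class; for further cases it may hold less often.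

Outside that comparison, on the same geometries, the more reliable ωB97M-V/def2-TZVP gives electronic barriers of 16.0 kcal/mol for the bromo member and 16.7 kcal/mol for the (methoxycarbonyl)methyl member.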